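Question: for the addition of `C[N:1]=[O:5]` to the diene `[CH2:9]=[CH:3][C:7](=[CH2:2])C1CC1`, how far does the computed barrier differ from one level of theory to another when the geometries stay the same?

At the saddle point the reacting atoms N1, C2, C7, C3, C9 and O5 form a ring of six atoms, and its shape is exo. The whole change can be read from the labelled reaction `C1CC1[C:7]([CH:3]=[CH2:9])=[CH2:2].C[N:1]=[O:5]>>C[N:1]1[CH2:2][C:7](C2CC2)=[CH:3][CH2:9][O:5]1`. Two bonds form: C2-N1 is a new bond between a methylene end of the diene and the nitrogen, and C9-O5 is a new bond between the other methylene end and the oxygen. Inside the diene, C2-C7 drops to a single bond and C3-C9 drops to a single bond, while C7-C3 rises to a double bond. In the other partner, N1-O5 drops to a single bond. The cyclopropyl group stays on C7 and the methyl group stays on N1, and both pass unchanged into the product `CN1CC(C2CC2)=CCO1`.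

The saddle point and the minima on both sides were optimised at B3LYP-D3(BJ)/def2-SVP, and every other level enters as a single point on those geometries. Before any energy is named, the convention: the level is B3LYP-D3(BJ)/def2-SVP in the gas phase and the energies are given in electronic energy, unless something else is named; a barrier is counted from the separated molecules.

What does each change of level do to the height of this saddle point? Take the levels by name, beginning with the one that has no dispersion term: set against B3LYP-D3(BJ)/def2-SVP, B3LYP/6-31G(d)//B3LYP-D3(BJ)/def2-SVP raises the barrier, counted from the separated molecules, by 5.6 kcal/mol, both in electronic energy in the gas phase. With the dispersion term in the name and that basis set kept, set against B3LYP-D3(BJ)/def2-SVP, B3LYP-D3(BJ)/6-31G(d)//B3LYP-D3(BJ)/def2-SVP moves the barrier, counted from the separated molecules, by 0.1 kcal/mol, which counts as about the same, both in electronic energy in the gas phase. Going on to the triple-zeta basis set, set against B3LYP-D3(BJ)/def2-SVP, B3LYP-D3(BJ)/def2-TZVP//B3LYP-D3(BJ)/def2-SVP raises the barrier, counted from the separated molecules, by 3.9 kcal/mol, both in electronic energy in the gas phase. For the remaining level, set against B3LYP-D3(BJ)/def2-SVP, M06-2X/def2-TZVP//B3LYP-D3(BJ)/def2-SVP raises the barrier, counted from the separated molecules, by 10.0 kcal/mol, both in electronic energy in the gas phase.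

How high, then, is the barrier itself in each case? As for the heights, on the geometries optimised at B3LYP-D3(BJ)/def2-SVP, the saddle point's and those of the minima on both sides, the barrier in electronic energy above the separated molecules in the gas phase comes to 10.2 kcal/mol at B3LYP-D3(BJ)/def2-SVP, 15.8 kcal/mol at B3LYP/6-31G(d), 10.1 kcal/mol at B3LYP-D3(BJ)/6-31G(d), 14.1 kcal/mol at B3LYP-D3(BJ)/def2-TZVP and 20.3 kcal/mol at M06-2X/def2-TZVP.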